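Look at the groups on the reacting atoms in this drawing: `C[N-:1][N+:9]#[C:4]C(F)(F)F.CNC(=O)[CH:8]=[CH2:7]>>CNC(=O)[C@@H:8]1[C:4](C(F)(F)F)=[N:9][N:1](C)[CH2:7]1`. The step drawn here, read from left to right, is a 1,3-dipolar cycloaddition of a nitrile imine to an alkene.

The nitrile imine `C[N-:1][N+:9]#[C:4]C(F)(F)F` carries a methyl group on N1 and a trifluoromethyl group on C4, so both ends of its chain of three atoms, N1, N9 and C4, are substituted. N9, in the middle, bears no group of its own: it is joined to N1 by a single bond and to C4 by a triple bond. As drawn, N1 has the formal negative charge and N9 the formal positive charge.

The alkene `[CH2:7]=[CH:8]C(=O)NC` has two different ends. C7 is a methylene end with two hydrogens. C8 carries one hydrogen and the amide group, whose carbonyl carbon is bonded directly to C8 and whose nitrogen bears a methyl group and a hydrogen.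

Two bonds form, C4-C8 and N1-C7. The carbon with the trifluoromethyl group is joined to the carbon with the amide group, and the nitrogen with the methyl group is joined to the methylene end. C8-C7 drops to a single bond, and the triple bond C4-N9 is drawn as a double bond in the product. The carbonyl group and the N-H bond of the amide are drawn the same on both sides.

What is new in `CNC(=O)[C@H:8]1[CH2:7][N:1](C)[N:9]=[C:4]1C(F)(F)F` is a five-membered ring of C4, C8, C7, N1 and N9, with no formal charges. C8 now bears four different groups and is drawn as a stereocentre.

Gas phase, electronic energies, barriers from the complex of the two partners; the geometries come from B3LYP-D3(BJ)/def2-SVP. At B3LYP-D3(BJ)/def2-SVP the saddle point lies 2.0 kcal/mol below the separated molecules and above the complex to which they first bind, 7.5 kcal/mol below them: the barriers here count from that complex. One caution: in a basis of this size each partner borrows the other's basis functions once the two are close, which lowers the complex and the transition state by a few kcal/mol against the separated molecules (basis-set superposition). This step's barrier reads 5.5 kcal/mol at B3LYP-D3(BJ)/def2-SVP and 8.8 kcal/mol at ωB97M-V/def2-TZVP, a move by +3.3 kcal/mol. Over 285 steps of the class, computed alike, that change has a median of +1.8 kcal/mol; its middle eight tenths run from +0.5 kcal/mol to +3.1 kcal/mol: this step lies over the upper end of that span. A next step of this class computed alike: its barrier at B3LYP-D3(BJ)/def2-SVP plus the class's median, give or take 1.3 kcal/mol, is what to expect at ωB97M-V/def2-TZVP: it held in eight of ten or more of these steps. For this step the sum did not come within the allowance: 7.3 kcal/mol, 1.5 kcal/mol from its barrier at ωB97M-V/def2-TZVP; with nothing added the two barriers lie 3.3 kcal/mol apart; this step is itself among the 285 steps counted.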